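As drawn, `CC[B:6](CC)[CH2:3][C:9](C1OCCO1)=[O:1]` and `CC[B:6](CC)[CH2:3][C:9](c1ccoc1)=[O:1]` share one frame: the boron atom B6, carrying two ethyl groups, sits on the methylene carbon C3, and C3 is joined to the carbonyl carbon C9, which bears O1. The one difference is the group on C9, a 1,3-dioxolan-2-yl group in one member and a 3-furyl group in the other. Both groups are rings of five atoms. In the 1,3-dioxolan-2-yl group the point of attachment is a saturated carbon between two ring oxygens; in the 3-furyl group it is an unsaturated ring carbon with no oxygen beside it, the ring oxygen being one atom removed.

The step carries B6 from C3 to O1, drawn for one member as `CC[B:6](CC)[CH2:3][C:9](C1OCCO1)=[O:1]>>CC[B:6](CC)[O:1][C:9](C1OCCO1)=[CH2:3]` and for the other as `CC[B:6](CC)[CH2:3][C:9](c1ccoc1)=[O:1]>>CC[B:6](CC)[O:1][C:9](c1ccoc1)=[CH2:3]`. B6-O1 forms and B6-C3 breaks, while C3-C9 rises to a double bond and C9-O1 drops to a single bond. The varied group is attached to C9, an atom that takes part in neither bond to boron. C9 stands next to both C3 and O1, the atoms that lose and gain boron.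

What does a change at this position do to the barrier? What does it do to the two bonds to boron at the transition state, and to the energy at the end of the step? Here the level is ωB97M-V/def2-TZVP//B3LYP-D3(BJ)/def2-SVP in the gas phase, energies are told in electronic energy and a barrier is measured from the reactant at its lowest located minimum, save where something else is named. On the barrier itself, from the 3-furyl member to the 1,3-dioxolan-2-yl member the barrier in electronic energy above the reactant at its lowest located minimum at ωB97M-V/def2-TZVP//B3LYP-D3(BJ)/def2-SVP in the gas phase goes up by 6.6 kcal/mol, from 7.6 kcal/mol to 14.2 kcal/mol.

Now the two transition states. Charges are IAO charges and bond orders are Wiberg bond orders in the IAO basis, at B3LYP-D3(BJ)/def2-SVP. Which bond to boron has come further in the 1,3-dioxolan-2-yl member, with its saturated ring carbon on C9, and which in the 3-furyl member? B6-O1 is further along than B6-C3 at the transition state of the 1,3-dioxolan-2-yl member, and at the transition state of the 3-furyl member, B6-O1 is further along than B6-C3. Where on the path do the two saddle points stand? The transition state is central in both members. And what of the progress of the bonds, the charges on the reacting atoms and the evenness of the bond changes? The two members are about the same in the mean share of their change in bond order that the two forming and breaking bonds have made, the charge on B6, the charge on C3, the charge on O1 and the synchronicity, all at the transition state.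

Where does each step end, once boron sits on oxygen? The reaction energy in electronic energy between the reactant and the product, each at its lowest located minimum at ωB97M-V/def2-TZVP//B3LYP-D3(BJ)/def2-SVP in the gas phase for the 3-furyl member, -15.8 kcal/mol, and that for the 1,3-dioxolan-2-yl member, -14.9 kcal/mol, are about the same. For the method with which the structures themselves were optimised, the barrier in electronic energy above the reactant at its lowest located minimum at B3LYP-D3(BJ)/def2-SVP in the gas phase for the 1,3-dioxolan-2-yl member, 15.7 kcal/mol, is higher than that for the 3-furyl member, 8.2 kcal/mol.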